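I start with the drawing, before anything else: `CC/[CH:1]=[N+:8](/C)[O-:5].CC(=O)O[CH:3]=[CH2:6]>>CC[C@H:1]1[N:8](C)[O:5][C@@H:3](OC(C)=O)[CH2:6]1`. I read the groups on the reacting atoms. C1 carries an ethyl group and one hydrogen, and it is double-bonded to N8. N8 carries a methyl group and O5. N8 has the formal plus charge, O5 the formal minus. In the other molecule, C3 carries the acetoxy group through its oxygen and one hydrogen. C6 is a methylene end.

As drawn, from left to right, this step is a 1,3-dipolar cycloaddition of a nitrone to an alkene.

I count what has to change. Two bonds form: C1-C6 and O5-C3. C1-N8 drops to a single bond. C6-C3 drops to a single bond. In the drawn product, C1, N8, O5, C3 and C6 make a ring of five atoms. At the saddle point the reacting atoms form a ring of five atoms, and its shape is exo, with acetoxy as the reference group. I pin down where that saddle point comes from. It and the minima on both sides were optimised at B3LYP-D3(BJ)/def2-SVP. Every other level here is a single point on those geometries.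

Two questions are open. How high is the barrier? How far does that number differ from level to level? I fix my convention now. Unless something else is named, barriers are counted from the separated molecules and given in electronic energy, in the gas phase, at B3LYP-D3(BJ)/def2-SVP.

I take the shifts first, one level at a time. With B3LYP-D3(BJ)/def2-SVP as the reference, ωB97M-V/def2-TZVP//B3LYP-D3(BJ)/def2-SVP gives a barrier, counted from the separated molecules, that is 5.4 kcal/mol higher, in electronic energy in the gas phase. I move on to the remaining level. With B3LYP-D3(BJ)/def2-SVP as the reference, ωB97X-D/6-311+G(d,p)//B3LYP-D3(BJ)/def2-SVP gives a barrier, counted from the separated molecules, that is 5.7 kcal/mol higher, in electronic energy in the gas phase.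

Now I want the barriers themselves, in the same order. On the geometries optimised at B3LYP-D3(BJ)/def2-SVP, the saddle point's and those of the minima on both sides, the barrier in electronic energy above the separated molecules in the gas phase comes to 6.6 kcal/mol at B3LYP-D3(BJ)/def2-SVP, 12.0 kcal/mol at ωB97M-V/def2-TZVP and 12.3 kcal/mol at ωB97X-D/6-311+G(d,p).

One question is left: what separates the two ends of the step? I go through the levels once more. First comes a reaction energy that comes to -34.0 kcal/mol in electronic energy between the separate, relaxed molecules of the two sides at B3LYP-D3(BJ)/def2-SVP in the gas phase. Then comes a reaction energy that comes to -37.4 kcal/mol in electronic energy between the separate, relaxed molecules of the two sides at ωB97M-V/def2-TZVP//B3LYP-D3(BJ)/def2-SVP in the gas phase. Last comes a reaction energy that comes to -35.2 kcal/mol in electronic energy between the separate, relaxed molecules of the two sides at ωB97X-D/6-311+G(d,p)//B3LYP-D3(BJ)/def2-SVP in the gas phase.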